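Where on the path from these two molecules to their product does the transition state lie? I start from the drawing: `CS(=O)(=O)[N:1]=[N+:7]=[N-:3].c1csc([C:5]#[CH:6])c1>>CS(=O)(=O)[n:1]1[n:7][n:3][cH:6][c:5]1-c1cccs1`. The step drawn here, read from left to right, is a 1,3-dipolar cycloaddition of an azide to an alkyne. Partner A is `CS(=O)(=O)[N:1]=[N+:7]=[N-:3]`, which bears N1, N3 and N7, and partner B is `[CH:6]#[C:5]c1cccs1`, which bears C5 and C6.

I read the atoms one by one. N1 carries the methylsulfonyl group. N7 is the middle nitrogen of the chain, and N3 is its bare end. C5 carries the sulfur-containing ring, and C6 carries a hydrogen. Two bonds form: N1-C5 and N3-C6. Both ends of the nitrogen chain end up on carbon, so a ring closes through N7. The product ring has five members, three nitrogens and two carbons. C5-C6 starts as a triple bond, and N7-N3 starts as a double bond. That gives me my questions. Do the two new bonds grow in one stage? Which partner gives electrons? What does it cost to bend each partner into shape? How high is the step, and where does it end?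

The transition state comes next, and I begin with its distances. The optimised structure has N1-C5 at 2.35 Å and N3-C6 at 2.05 Å at the transition state. For scale, the finished ring has N1-C5 measuring 1.38 Å at the product end of the path and N3-C6 measuring 1.36 Å. Distances alone leave me short of a measure of progress, so I turn to bond orders. Here, by bond order is meant the Wiberg bond order in the IAO basis, by charge the IAO charge, at B3LYP-D3(BJ)/def2-SVP. On the new bonds I read an N1-C5 bond order of 0.18 at the transition state and an N3-C6 bond order of 0.37. On the old bonds I read an N7-N3 bond order of 2.10 and a C5-C6 bond order of 2.44.

How far has each new bond come? N1-C5 stands at 15% of its change in bond order, and N3-C6 stands at 28% of its change in bond order. On average the two forming bonds stand at 21% of their change in bond order, and this is an early transition state. That answers my opening question. Now the sequence. Along the path N1-C5 lags behind N3-C6. Along the path the bonds change in one stage.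

Next I take up the electrons, and with them the energies. The setting, unless another is named: free energy (low modes after Grimme, 1 atm), ωB97M-V/def2-TZVP//B3LYP-D3(BJ)/def2-SVP, the gas phase, with a barrier measured from the separated molecules. I compare the two possible orbital pairings. The gap from the HOMO of partner A to the LUMO of partner B at B3LYP-D3(BJ)/def2-SVP, 7.0 eV, is larger than the gap from the HOMO of partner B to the LUMO of partner A at B3LYP-D3(BJ)/def2-SVP, 4.2 eV. The charges give the direction of flow: partner B has given up 0.13 e of charge at the transition state, and partner A has taken up 0.13 e of charge at the transition state.

Now the cost of bending. The electronic distortion energy of partner A at B3LYP-D3(BJ)/def2-SVP in the gas phase, 23.4 kcal/mol, is larger than that of partner B, 7.0 kcal/mol. I set that against what the partners win back from each other. The 23.4 kcal/mol of electronic energy to distort partner A, the 7.0 kcal/mol of electronic energy to distort partner B and the electronic interaction energy of -17.1 kcal/mol between them add up to the barrier of 13.3 kcal/mol in electronic energy above the separated molecules at B3LYP-D3(BJ)/def2-SVP in the gas phase.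

That leaves the height of the step in the setting I named. The climb comes out as a barrier of 34.3 kcal/mol at ωB97M-V/def2-TZVP//B3LYP-D3(BJ)/def2-SVP in the gas phase, in free energy (low modes after Grimme, 1 atm), above the separated molecules. One last question remains: where does the step end? It closes with a -44.1 kcal/mol reaction energy at ωB97M-V/def2-TZVP//B3LYP-D3(BJ)/def2-SVP in the gas phase, in free energy (low modes after Grimme, 1 atm), between the separate, relaxed molecules of the two sides.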